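Which bonds have to change in `CC/[N:1]=[C:2](\C)[N:3](C)[C:7](=O)C(F)(F)F>>CC[N:1](/[C:2](C)=[N:3]/C)[C:7](=O)C(F)(F)F`, and what sits at the atoms that carry them?

C7-N1 has to form and C7-N3 has to break. The step drawn here, read from left to right, is a 1,3-shift of an acyl group between the two nitrogens of an amidine. In the reactant, N3 has three single bonds: to a methyl group, to C2 and to C7. C7 is a carbonyl carbon, and its remaining substituent is a trifluoromethyl group. C2 carries a methyl group and is joined to N1 by a double bond, and N1 also carries an ethyl group. Between the two drawings, N3-C2 rises to a double bond and C2-N1 drops to a single bond. In the product, N1 has three single bonds: to the ethyl group, to C2 and to C7. N3 is bonded to its methyl group and doubly bonded to C2. The two nitrogens differ in their alkyl groups, methyl on N3 and ethyl on N1, so reactant and product are different molecules. In each drawing, the alkyl group on the doubly bonded nitrogen stands cis to the methyl group on C2.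

The geometries are those optimised in the gas phase, and a solvent model enters by single-point energies on them; each barrier stands above the reactant at its lowest located minimum; the barriers told here are electronic energies, all at B3LYP-D3(BJ)/def2-SVP. In the gas phase this step's barrier is 21.1 kcal/mol; in a conductor-like polarizable continuum model of toluene it is 17.9 kcal/mol; that makes a shift of -3.2 kcal/mol. Looking at all 86 counted steps of this class, this change of medium moves the barrier by -1.1 kcal/mol in the median; -2.0 kcal/mol to -0.4 kcal/mol covers eight of ten steps; this step is one of the counted; it lies below that span. As for a further step of this class, the barrier in the gas phase less 1.1 kcal/mol serves as the estimate of the one in the conductor-like model of toluene, in most cases within 0.9 kcal/mol, the span's greatest distance from the median; such a margin leaves the continuum model's own error aside; the margin of this class is larger than half of its median shift (0.9 kcal/mol against 1.1 kcal/mol): in eight of ten counted steps the barrier shifts the same way, by -2.0 kcal/mol at one end and -0.4 kcal/mol at the other. Worked through for this step, 21.1 kcal/mol less 1.1 kcal/mol equals 20.0 kcal/mol, while the conductor-like model of toluene gives 17.9 kcal/mol, and that leaves 2.1 kcal/mol, outside the margin; with nothing taken off the gap would be 3.2 kcal/mol.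

How often such an estimate holds was counted on some computed cases of the class; for further cases it may hold less often.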